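What has to happen for `O=C[C:1]1=[C:5](c2ccccc2)[CH2:8][C:3](=[O:9])[CH2:4]1>>O=C[C:1]([C:5](c1ccccc1)=[CH2:8])=[CH2:4].[C-:3]#[O+:9]` to go, and how high is its barrier?

Two bonds have to break, C8-C3 and C4-C3, and these are the two single bonds that hold C3 in the ring. Let us read the left side slowly. The reactant is a ring of five atoms: C1, C5, C8, C3 and C4, in that order. C1 and C5 share the ring's double bond, C1 carries the formyl group and C5 carries the phenyl group. C8 and C4 are methylene groups, and C3, between them, is the ketone carbon with O9 on it.

Now the right side. C3 and O9 leave as carbon monoxide, a molecule of two atoms, and the skeleton that remains is open: a chain of four carbons, C8, C5, C1 and C4, with the phenyl and formyl groups still on their atoms. Each methylene carbon has lost a neighbour, and the vacancy is filled inside the chain. C8-C5 rises to a double bond, and C1-C4 rises to a double bond. The old ring double bond gives way: C5-C1 drops to a single bond. So a diene stands on the right, with its two double bonds at the ends of the chain. In the other fragment, C3-O9 is drawn double in the ketone and triple in carbon monoxide, with a formal minus on carbon and a formal plus on oxygen. No bond forms between atoms that were apart, and one molecule on the left gives two on the right. Everything named so far belongs to one step, and its saddle point is what the calculation has to locate.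

Each number in a solvent rests on single points at the gas-phase geometries, in electronic energy at B3LYP-D3(BJ)/def2-SVP, and is set against the gas phase; the barrier is counted from the minimum at the reactant end of the path; up to 0.5 kcal/mol counts as about the same. The calculation gives the step a barrier of 55.0 kcal/mol in the gas phase. For acetonitrile, the conductor-like model raises the barrier by 2.9 kcal/mol; SMD raises it by 5.0 kcal/mol. For toluene, the conductor-like model raises the barrier by 1.6 kcal/mol; SMD raises it by 3.7 kcal/mol. In the conductor-like model the barrier comes out 1.3 kcal/mol higher in acetonitrile than in toluene. The charges are IAO charges. The labelled atoms are the ring carbons C1, C5, C8, C3 and C4 and the ketone oxygen O9: C8-C3 and C4-C3 break, C8-C5 and C1-C4 rise to double bonds, C5-C1 drops to a single bond, and C3-O9 is drawn double in the ring and triple in carbon monoxide. At the transition state the labelled atoms bear 0.44 e less charge, signs aside, than at the reactant end of the path. Of every 100 steps computed alike whose labelled atoms bear over 0.10 e less charge, signs aside, at the transition state, acetonitrile in the conductor-like model lowers the barrier in 31, leaves it about the same in 36 and raises it in 33: this step is one of the 33 with the higher barrier; in SMD acetonitrile raises this step's barrier.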